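Question: given `COC[C@@]1(C(=O)OC)C[C@@H]2C=C[C@H]1OC2=O` and `COC(=O)[C@]1(NC(C)=O)C[C@@H]2C=C[C@H]1OC2=O`, two bridged lactones, what does the change from the methoxymethyl group to the acetamido group do to the barrier for losing carbon dioxide?

The reaction of the methoxymethyl member, with its reacting atoms labelled, is `COC[C@@]1(C(=O)OC)C[C@H:6]2[C:4](=O)[O:9][C@@H:2]1[CH:7]=[CH:1]2>>O=[C:4]=[O:9].COC[C@@]1(C(=O)OC)C[CH:6]=[CH:1][CH:7]=[CH:2]1`. C4 is the carbonyl carbon of the lactone bridge and O9 is its ring oxygen. C4 is bonded to C6, O9 is bonded to C2, and C1 and C7 carry the ring double bond. The ring carbon bonded directly to C2 bears the ester group in both members. The varied group sits on that same carbon, the methoxymethyl group through its methylene carbon and the acetamido group through its nitrogen. That carbon keeps all its bonds in the step, so the change stands next to a reacting atom, C2, and on none itself.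

Two bonds break, C6-C4 and C2-O9, and carbon dioxide leaves. O9-C4 rises to a double bond, C1-C7 drops to a single bond, and C6-C1 and C7-C2 rise to double bonds.

From these structures the forecaster pictured the carbon-oxygen bond stretched further than the carbon-carbon bond, with positive character building at C2. It reasoned that the acetamido nitrogen would withdraw electron density from the neighbouring carbon and would destabilise that charge. The forecaster judged that the methoxymethyl group would perturb C2 little, with its oxygen one carbon further out. It argued as well that the amide hydrogen could make a contact with O9 or the lactone carbonyl in the reactant, and that losing this contact would raise the acetamido barrier. The forecaster concluded that the methoxymethyl member would have the lower barrier, and it guessed the size of the gap.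

The level is ωB97M-V/def2-TZVP//B3LYP-D3(BJ)/def2-SVP in the gas phase and the energies are given in electronic energy, unless something else is named; a barrier is counted from the reactant at its lowest located minimum. The blind forecast that the methoxymethyl member would have the lower barrier does not hold: the barrier in electronic energy above the reactant at its lowest located minimum at ωB97M-V/def2-TZVP//B3LYP-D3(BJ)/def2-SVP in the gas phase for the methoxymethyl member, 42.6 kcal/mol, is higher than that for the acetamido member, 37.8 kcal/mol. For the gap, the blind forecast of 1.5 kcal/mol for the gap by which the methoxymethyl member would lie below the other, both barriers taken in electronic energy above the reactant at its lowest located minimum at ωB97M-V/def2-TZVP//B3LYP-D3(BJ)/def2-SVP in the gas phase, came out 6.3 kcal/mol too large. Taken from one member to the other in the calculation, the barrier in electronic energy above the reactant at its lowest located minimum at ωB97M-V/def2-TZVP//B3LYP-D3(BJ)/def2-SVP in the gas phase of the methoxymethyl member lies 4.8 kcal/mol above that of the acetamido member.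

Now the transition states. The bond orders are of Wiberg's kind, in the IAO basis, at B3LYP-D3(BJ)/def2-SVP. The group stands on the carbon next to C2. The bonds to ask about are C2-O9 and C6-C4. The two members are about the same in the C6-C4 distance, the C2-O9 distance, the mean share of their change in bond order that the two breaking bonds have made and the synchronicity, all at the transition state. Within each member, C2-O9 is further along than C6-C4 at the transition state of the methoxymethyl member, and at the transition state of the acetamido member, C6-C4 is less advanced than C2-O9. Along the path, the transition state is central in both members.

For the end of the step, the computed energies say that the reaction energy in electronic energy between the separate, relaxed molecules of the two sides at ωB97M-V/def2-TZVP//B3LYP-D3(BJ)/def2-SVP in the gas phase for the acetamido member, -2.0 kcal/mol, and that for the methoxymethyl member, -1.2 kcal/mol, are about the same. The geometries have energies of their own as well: the barrier in electronic energy above the reactant at its lowest located minimum at B3LYP-D3(BJ)/def2-SVP in the gas phase for the acetamido member, 29.9 kcal/mol, is lower than that for the methoxymethyl member, 34.3 kcal/mol.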